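Let us put the oxazol-2-yl member on the board: `C/[CH:9]=[CH:4]/[CH:5]=[CH2:8].c1coc(C[CH:6]=[O:3])n1>>C[C@@H:9]1[CH:4]=[CH:5][CH2:8][C@H:6](Cc2ncco2)[O:3]1`. Reading the drawing, we see that C9 carries a methyl group, C8 is a bare methylene end, and C6 is the aldehyde carbon with O3 on it. C6 also carries a methylene, and that methylene carries the oxazol-2-yl ring. In the other member the ring gives way to a dimethylcarbamoyl group on the same methylene, and the aldehyde becomes `CN(C)C(=O)C[CH:6]=[O:3]`. The diene partner stays as drawn. The group we change therefore stands not on a reacting atom but on a neighbour of one; the methylene stands between it and C6.

Now we trace the bonds in the drawing. Two bonds form, C8-C6 and C9-O3, and a ring of six atoms closes. C6-O3 drops to a single bond, as do C4-C9 and C8-C5, while C5-C4 rises to a double bond.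

What should the swap do? The forecaster reasoned that the methylene would insulate the carbonyl from either group. It reasoned that both groups would lower the aldehyde's accepting orbital. It thought the oxazol-2-yl ring should be the somewhat stronger inductive acceptor. It pictured that flat ring lying against the diene for better contact. The forecaster expected the oxazol-2-yl member to have the lower barrier, by a small gap.

The setting, unless another is named: electronic energy, ωB97M-V/def2-TZVP//B3LYP-D3(BJ)/def2-SVP, the gas phase, with a barrier measured from the separated molecules. The blind forecast that the oxazol-2-yl member would have the lower barrier holds: the barrier in electronic energy above the separated molecules at ωB97M-V/def2-TZVP//B3LYP-D3(BJ)/def2-SVP in the gas phase for the dimethylcarbamoyl member, 21.5 kcal/mol, is higher than that for the oxazol-2-yl member, 19.1 kcal/mol. On the size of the gap, the blind forecast of 1.5 kcal/mol for the gap by which the oxazol-2-yl member would lie below the other, both barriers taken in electronic energy above the separated molecules at ωB97M-V/def2-TZVP//B3LYP-D3(BJ)/def2-SVP in the gas phase, came out 0.9 kcal/mol too small, which counts as a hit. Setting the two members side by side in the calculation, the barrier in electronic energy above the separated molecules at ωB97M-V/def2-TZVP//B3LYP-D3(BJ)/def2-SVP in the gas phase of the oxazol-2-yl member lies 2.4 kcal/mol below that of the dimethylcarbamoyl member.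

Let us look at the transition states, each of them endo with a ring of six reacting atoms. The bond orders are of Wiberg's kind, in the IAO basis and the charges are IAO charges, at B3LYP-D3(BJ)/def2-SVP. We ask about C8-C6, where C6 carries the methylene, and then about C9-O3. The two members are about the same in the C8-C6 distance, the C9-O3 distance, the charge on C8, the charge on C9, the charge on C6 and the charge on O3, all at the transition state. Within each member we compare the two forming bonds. At the transition state of the oxazol-2-yl member, C9-O3 is less advanced than C8-C6. Likewise, at the transition state of the dimethylcarbamoyl member, C9-O3 is less advanced than C8-C6. As for the place on the path, the transition state is central in both members.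

Where does the step end? The reaction energy in electronic energy between the separate, relaxed molecules of the two sides at ωB97M-V/def2-TZVP//B3LYP-D3(BJ)/def2-SVP in the gas phase for the dimethylcarbamoyl member, -29.8 kcal/mol, and that for the oxazol-2-yl member, -30.3 kcal/mol, are about the same. We close with the geometry's own level, where the barrier in electronic energy above the separated molecules at B3LYP-D3(BJ)/def2-SVP in the gas phase for the dimethylcarbamoyl member, 16.4 kcal/mol, is higher than that for the oxazol-2-yl member, 14.1 kcal/mol.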